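The bonds to be made and broken are read from `CCO[C:7](=[CH2:1])[CH2:3][N:4]=[N+:9]=[N-:8]>>CCO[C:7]([CH2:1][N:8]=[N+:9]=[N-:4])=[CH2:3]`: N8-C1 forms and N4-C3 breaks. The step drawn here, read from left to right, is a [3,3]-sigmatropic shift of an allylic azide (Winstein rearrangement). The molecules on the two sides of this step are the same, though atoms have changed places: the step is degenerate. The reactant is an allyl azide with an ethoxy group on C7, the middle carbon of the allyl unit C3, C7, C1. C3 is a methylene carbon that holds the azide through N4, and C1 is the methylene end of the double bond to C7. The azide chain runs N4, N9, N8, with N9 in the middle and N8 at the free end. In the product, C7-C1 drops to a single bond and C3-C7 rises to a double bond. C1 is now the methylene carbon that holds the azide, through N8, N4 is the free end of the chain, and C3 is the methylene end of the double bond. The barriers told here are electronic energies, all at B3LYP-D3(BJ)/def2-SVP; the geometries are those optimised in the gas phase, and a solvent model enters by single-point energies on them; barriers are heights above the reactant at its lowest located minimum. From the gas phase to a conductor-like polarizable continuum model of acetonitrile this step's barrier goes from 29.2 kcal/mol to 27.3 kcal/mol: a change of -1.9 kcal/mol. Looking at all 140 counted steps of this class, a median shift of -1.7 kcal/mol is found, and a span of -2.6 kcal/mol to -0.7 kcal/mol for eight of ten; this step is one of the counted; it lies within that span. Turning to a further step of this class, the barrier in the conductor-like model of acetonitrile is estimated as the one in the gas phase less 1.7 kcal/mol, in most cases within 1.0 kcal/mol, the farthest that the span runs from its median; the margin is as wide as the shift scatters in the class and says nothing of a model's accuracy; with 1.0 kcal/mol of margin on 1.7 kcal/mol, eight cases of ten share the sign of the shift, while its size runs from -2.6 kcal/mol to -0.7 kcal/mol. Worked through for this step, 29.2 kcal/mol less 1.7 kcal/mol equals 27.5 kcal/mol; the calculation in the conductor-like model of acetonitrile gives 27.3 kcal/mol, a distance of 0.2 kcal/mol, inside the margin; had nothing been taken off, 1.9 kcal/mol would lie between the two.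

How often such an estimate holds was counted on some computed cases of the class; for further cases it may hold less often.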